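Here is the reaction, with labels on the reacting atoms: `N#Cc1ccc(-c2ccc(-[c:4]3[n:6][s:7][c:9](=O)[o:3]3)cc2)cc1>>N#Cc1ccc(-c2ccc([C:4]#[N+:6][S-:7])cc2)cc1.O=[C:9]=[O:3]`. What sits on those atoms? The left side holds a five-membered heterocycle with a carbonyl group in it. Walk round it and you meet C4, N6, S7, C9 and O3. C4 carries a biphenyl unit that ends in a cyano group, and C9 carries the carbonyl oxygen. Which bonds have to go? C4-O3 breaks and S7-C9 breaks. C9-O3 rises to a double bond, and C9 and O3 leave as carbon dioxide. On the right, C4-N6 is drawn as a triple bond, with a positive charge on N6 and a negative charge on S7. The step drawn here, read from left to right, is a loss of carbon dioxide from a 1,3,4-oxathiazol-2-one to a nitrile sulfide.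

How high would the climb be? The forecaster reasoned that a thermal loss of carbon dioxide takes strong heating, and it inferred a barrier to match. And the energy of the two ends? The forecaster judged the nitrile sulfide to be an energy-rich dipole, and it expected the fragmentation to go uphill in electronic energy. It also reasoned that the very stable carbon dioxide and the conjugated aryl system would keep the step from being strongly uphill.

Now to the calculation. Energies are given in electronic energy at ωB97M-V/def2-TZVP//B3LYP-D3(BJ)/def2-SVP in the gas phase, unless something else is named, and a barrier is counted from the reactant at its lowest located minimum. How high is the climb, then? The calculation gives a barrier in electronic energy above the reactant at its lowest located minimum at ωB97M-V/def2-TZVP//B3LYP-D3(BJ)/def2-SVP in the gas phase that comes to 42.1 kcal/mol. The blind forecast of 33.0 kcal/mol for the barrier in electronic energy above the reactant at its lowest located minimum at ωB97M-V/def2-TZVP//B3LYP-D3(BJ)/def2-SVP in the gas phase came out 9.1 kcal/mol too low.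

What happens if you keep the geometries and change the method? The barrier in electronic energy above the reactant at its lowest located minimum in the gas phase, always with the saddle point and the minima on both sides as optimised at B3LYP-D3(BJ)/def2-SVP, comes to 34.2 kcal/mol at B3LYP-D3(BJ)/def2-SVP, 33.6 kcal/mol at B3LYP-D3(BJ)/def2-TZVP, 40.9 kcal/mol at M06-2X/def2-TZVP, 41.4 kcal/mol at ωB97X-D/def2-TZVP and 42.1 kcal/mol at ωB97M-V/def2-TZVP. Take the methods one at a time against the level that made the geometries. Set against B3LYP-D3(BJ)/def2-SVP, B3LYP-D3(BJ)/def2-TZVP//B3LYP-D3(BJ)/def2-SVP moves the barrier, counted from the reactant at its lowest located minimum, by 0.5 kcal/mol, which counts as about the same, both in electronic energy in the gas phase. Now the next method. Set against B3LYP-D3(BJ)/def2-SVP, M06-2X/def2-TZVP//B3LYP-D3(BJ)/def2-SVP raises the barrier, counted from the reactant at its lowest located minimum, by 6.7 kcal/mol, both in electronic energy in the gas phase. One more remains. Set against B3LYP-D3(BJ)/def2-SVP, ωB97X-D/def2-TZVP//B3LYP-D3(BJ)/def2-SVP raises the barrier, counted from the reactant at its lowest located minimum, by 7.3 kcal/mol, both in electronic energy in the gas phase.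

And if you surround the molecule with a continuum? Going from the gas phase to a conductor-like polarizable continuum model of toluene at B3LYP-D3(BJ)/def2-SVP, in electronic energy, moves the barrier, counted from the reactant at its lowest located minimum, by 0.6 kcal/mol, which counts as about the same. Change the model and keep the solvent. Going from the gas phase to the SMD (solvation model based on density) continuum model of toluene at B3LYP-D3(BJ)/def2-SVP, in electronic energy, moves the barrier, counted from the reactant at its lowest located minimum, by 1.0 kcal/mol, which counts as about the same. Now change the solvent. Going from the gas phase to a conductor-like polarizable continuum model of acetonitrile at B3LYP-D3(BJ)/def2-SVP, in electronic energy, lowers the barrier, counted from the reactant at its lowest located minimum, by 1.3 kcal/mol. Its second model comes next. Going from the gas phase to the SMD (solvation model based on density) continuum model of acetonitrile at B3LYP-D3(BJ)/def2-SVP, in electronic energy, lowers the barrier, counted from the reactant at its lowest located minimum, by 1.8 kcal/mol.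

Where does the step lead? The path ends at a reaction energy of 17.8 kcal/mol in electronic energy between the minima at the two ends of the path at ωB97M-V/def2-TZVP//B3LYP-D3(BJ)/def2-SVP in the gas phase. You also get a reaction energy of 8.6 kcal/mol in electronic energy between the minima at the two ends of the path at B3LYP-D3(BJ)/def2-SVP in the gas phase. Then there is a reaction energy of 22.3 kcal/mol in electronic energy between the separate, relaxed molecules of the two sides at ωB97M-V/def2-TZVP//B3LYP-D3(BJ)/def2-SVP in the gas phase. The blind forecast of 9.0 kcal/mol for the reaction energy in electronic energy between the separate, relaxed molecules of the two sides at ωB97M-V/def2-TZVP//B3LYP-D3(BJ)/def2-SVP in the gas phase came out 13.3 kcal/mol too low.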